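Which bonds change in `CCC[C:7](=O)[O:4]/[C:5](C)=[CH:2]\[C:9](C(F)(F)F)=[O:1]>>CCC[C:7](=O)[O:1]/[C:9](C(F)(F)F)=[CH:2]\[C:5](C)=[O:4]`, and how high is the barrier of this step? O1-C7 has to form and O4-C7 has to break. The step drawn here, read from left to right, is a 1,5-shift of an acyl group between the two oxygens of an enol ester of a 1,3-dicarbonyl compound.

The reactant is a single open-chain molecule, and the product is an isomer of it. C7 is the carbonyl carbon of a butanoyl group: it bears the propyl chain, a doubly bonded oxygen that carries no label, and O4. O4 is the ester oxygen, and its second bond goes to C5. C5 bears a methyl group and stands in a double bond to C2, which carries one hydrogen. C2 is joined by a single bond to C9. C9 bears a trifluoromethyl group and is doubly bonded to O1, the ketone oxygen, which carries no acyl group in the reactant. The C2-C5 double bond is drawn with O4 and C9 cis to each other. The chain O4, C5, C2, C9, O1 links the two oxygens, and four of its bonds change order: O1-C9 drops to a single bond, C9-C2 rises to a double bond, C2-C5 drops to a single bond, and C5-O4 rises to a double bond. C7 keeps its propyl chain and its carbonyl oxygen. In the product, O1 is the ester oxygen between C7 and C9, C9 bears the trifluoromethyl group on the new C9-C2 double bond, drawn with O1 and C5 cis, and C5 is a ketone carbon with its methyl group and O4 as carbonyl oxygen.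

Geometries from B3LYP-D3(BJ)/def2-SVP; on them electronic energies in the gas phase, barriers from the reactant at its lowest located minimum. The barrier of this step: 13.4 kcal/mol at B3LYP/def2-SVP; 13.5 kcal/mol at B3LYP-D3(BJ)/def2-SVP; the move, +0.1 kcal/mol. The class's own record, 160 steps computed alike: a median move of -0.1 kcal/mol, eight of ten from -1.7 kcal/mol to +0.3 kcal/mol: this step lies inside that span. A small median move, -0.1 kcal/mol: on a next step of this class computed alike allow for 1.6 kcal/mol around the barrier at B3LYP/def2-SVP with the median added: so near the sum came to the barrier at B3LYP-D3(BJ)/def2-SVP in eight of ten or more of these steps. For this step the sum is 13.3 kcal/mol and the barrier at B3LYP-D3(BJ)/def2-SVP 13.5 kcal/mol: 0.2 kcal/mol apart, within the allowance.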